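`Cl[C:5]1=[CH:9][CH:1]=[CH:8]C1.C[CH:3]=[O:2]>>C[C@H:3]1[C@H:8]2C[C@:5](Cl)([CH:9]=[CH:1]2)[O:2]1`

`Cl[C:5]1=[CH:9][CH:1]=[CH:8]C1.FC(F)(F)[CH:3]=[O:2]>>FC(F)(F)[C@H:3]1[C@H:8]2C[C@:5](Cl)([CH:9]=[CH:1]2)[O:2]1`

As drawn, from left to right, either reaction is a hetero-Diels-Alder reaction of a diene with a heterodienophile.

The single change between the two structures is the group on C3 of the aldehyde: a methyl group in the methyl member, a trifluoromethyl group in the trifluoromethyl member. The diene is identical in both: a five-membered carbon ring with a chlorine on C5, double bonds from C5 to C9 and from C1 to C8, and an unlabelled methylene joining C5 and C8. The aldehyde brings its carbonyl, C3 double-bonded to O2, with one hydrogen on C3. In both members the end carbons of the diene, C8 and C5, take the carbonyl across: C8-C3 forms and C5-O2 forms. No bond breaks outright. C3-O2 drops to a single bond, C9-C5 drops to a single bond, C8-C1 drops to a single bond, and C1-C9 rises to a double bond. The changed group sits directly on C3, an atom that takes one of the new bonds. Each product is a bridged bicyclic ether: a six-membered ring of C3, C8, C1, C9, C5 and O2, with the methylene bridging C8 and C5. Chlorine stays on C5, now bonded to O2 as well, and the methyl or trifluoromethyl group stays on C3.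

Gaps of 1.0 kcal/mol or less are left uncalled; each structure is the one optimised at B3LYP-D3(BJ)/def2-SVP, whatever the level of its energy; for either member a barrier is the height above the separated molecules; the barriers are given in electronic energy, in the gas phase. The members are compared by their exo transition states, and the endo ones are left out. At B3LYP-D3(BJ)/def2-SVP, the methyl member has a barrier of 18.9 kcal/mol and the trifluoromethyl member one of 7.4 kcal/mol: the trifluoromethyl member has the lower barrier, by 11.5 kcal/mol. At ωB97M-V/def2-TZVP the barrier is 22.2 kcal/mol for the methyl member and 12.2 kcal/mol for the trifluoromethyl member: the trifluoromethyl member has the lower barrier, by 10.0 kcal/mol. The change from B3LYP-D3(BJ)/def2-SVP to ωB97M-V/def2-TZVP moves the methyl member's barrier by +3.3 kcal/mol and the trifluoromethyl member's by +4.8 kcal/mol; with its sign, as the trifluoromethyl member's barrier less the methyl member's, the gap reads -11.5 kcal/mol and then -10.0 kcal/mol: a move of 1.5 kcal/mol. With 509 pairs of 516 reactions of this class counted, a single barrier moves by a median of 5.1 kcal/mol, the gap of a pair by a median of 0.5 kcal/mol, signs left aside; eight of ten gaps stay within 0.9 kcal/mol; where the gap is called at B3LYP-D3(BJ)/def2-SVP, in 357 pairs, the order holds at ωB97M-V/def2-TZVP in 331, turns in 1 and is too close to call in 25; this pair is among those counted. Where a further pair of the class comes in, the gap at B3LYP-D3(BJ)/def2-SVP stands for the gap at ωB97M-V/def2-TZVP, give or take 0.9 kcal/mol in eight cases of ten; a single barrier is another matter: its median move, 5.1 kcal/mol, is at least twice the gap's, 0.5 kcal/mol; none of these numbers says how accurate either level is. The gap of this pair moves by 1.5 kcal/mol, which lies beyond the 0.9 kcal/mol that covers eight cases of ten; the trifluoromethyl member has the lower barrier at B3LYP-D3(BJ)/def2-SVP and at ωB97M-V/def2-TZVP alike: the order holds.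

How often such an estimate holds was counted on some computed cases of the class; for further cases it may hold less often.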